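`C[C:5](N)=[O:4].N[CH:1]=[O:8]`

Let us start with what stands on the board. In both reactions `C[C:5](N)=[O:4]` is one of the two carbonyl compounds: C5 is its carbonyl carbon, carrying a methyl group and an amino group, and O4 is its carbonyl oxygen. The second carbonyl compound brings C1 and O8, and here sits the one change: in `N[CH:1]=[O:8]` C1 bears an amino group, and in `C[CH:1]=[O:8]` C1 bears a methyl group. We draw the two new bonds, C5-O8 and O4-C1. C5-O4 drops to a single bond and C1-O8 drops to a single bond. The reacting atoms make a ring of four atoms at the transition state. The varied group stands directly on an atom that gains a bond: C1 is one end of O4-C1.

What would we say from the structures alone? The forecaster reasoned that O4 would reach toward C1 and that the barrier would depend mainly on the electrophilicity of C1 and on what the group there would give up as C1 turned tetrahedral. With the amino group on C1, a nitrogen lone pair should be conjugated with the carbonyl, and that should leave C1 less positive. The forecaster argued that this delocalization would be destroyed as the ring closed, and it reasoned that the transition state would pay for that loss. The methyl group should offer no such lone pair, and C1 should have nothing much to give up on the way to tetrahedral. The forecaster expected the methyl member to have the lower barrier and guessed a size for the gap between the two.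

What follows is electronic energy at ωB97M-V/def2-TZVP on geometries from B3LYP-D3(BJ)/def2-SVP in the gas phase wherever nothing else is named, with each barrier counted from the complex of the two partners. The blind forecast that the methyl member would have the lower barrier holds: the barrier in electronic energy above the complex of the two partners at ωB97M-V/def2-TZVP//B3LYP-D3(BJ)/def2-SVP in the gas phase for the methyl member, 41.5 kcal/mol, is lower than that for the amino member, 49.2 kcal/mol. On the size of the gap, the blind forecast of 6.0 kcal/mol for the gap by which the methyl member would lie below the other, both barriers taken in electronic energy above the complex of the two partners at ωB97M-V/def2-TZVP//B3LYP-D3(BJ)/def2-SVP in the gas phase, came out 1.7 kcal/mol too small, which counts as a hit. In the calculation, the barrier in electronic energy above the complex of the two partners at ωB97M-V/def2-TZVP//B3LYP-D3(BJ)/def2-SVP in the gas phase of the amino member lies 7.7 kcal/mol above that of the methyl member.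

Now we look at the two transition states, bond by bond. To begin with, the charges are IAO charges and the bond orders are of Wiberg's kind, in the IAO basis, at B3LYP-D3(BJ)/def2-SVP. The changed group stands on C1. The bond to ask about next is O4-C1. In the optimised structures, the share of its change in bond order that O4-C1 has made at the transition state of the amino member, 52%, is smaller than that at the transition state of the methyl member, 62%. The other new bond is C5-O8. The share of its change in bond order that C5-O8 has made at the transition state of the amino member, 46%, is larger than that at the transition state of the methyl member, 26%. How do the two new bonds stand within the methyl member? At the transition state of the methyl member, C5-O8 is less advanced than O4-C1. And where along the path do the two saddle points lie? The transition state is central in both members. Where does each step end? The reaction energy in electronic energy between the minima at the two ends of the path at ωB97M-V/def2-TZVP//B3LYP-D3(BJ)/def2-SVP in the gas phase for the amino member, 30.0 kcal/mol, is higher than that for the methyl member, 16.4 kcal/mol.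

What remains is the four reacting atoms, and we go around the ring, starting at C5. The charge on C5 at the transition state of the methyl member, 0.53 e, and that at the transition state of the amino member, 0.51 e, are about the same. On to C1, the atom that carries the changed group: the charge on C1 at the transition state of the methyl member, 0.33 e, is more negative than that at the transition state of the amino member, 0.39 e. Then O8, its carbonyl oxygen: the charge on O8 at the transition state of the amino member, -0.59 e, is more positive than that at the transition state of the methyl member, -0.66 e. That leaves O4, the oxygen of the compound common to both reactions: the charge on O4 at the transition state of the methyl member, -0.49 e, is more positive than that at the transition state of the amino member, -0.57 e. Does the charge on O4 at the transition state go along with the barrier here?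

In this pair the lower barrier in electronic energy above the complex of the two partners at ωB97M-V/def2-TZVP//B3LYP-D3(BJ)/def2-SVP in the gas phase goes with the less negative charge on O4 at the transition state.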